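I begin with the structures alone: `[CH:11](c1c(cccc1)-n1cccc1)=[O:6].[N:1]1([C@H]([C:3](=O)[OH:10])CCC1)/[CH:5]=[CH:8]\C>>[C@H:8]([C@@H:11]([OH:6])c1c(cccc1)-n1cccc1)(C)/[CH:5]=[N+:1]1\CCC[C@H]1[C:3]([O-:10])=O`. As drawn, the step is an addition of a proline enamine to an aldehyde.

The forecaster thought that the enamine carbon C8 should attack the aldehyde carbon C11. It reasoned that the nitrogen lone pair should push electron density through C5 to C8. The forecaster assumed that the carboxylic acid on the pyrrolidine ring should deliver H10 from O10 to O6. It pictured a compact cyclic arrangement in which the acid would activate the carbonyl group.

I take the proton next. The forecaster reasoned that in the gas phase a bare alkoxide could not develop unless the proton went with it. It expected the proton to sit roughly between O10 and O6. It expected H10-O10 to be clearly stretched beyond its normal length.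

I take the carbon-carbon bond. The forecaster expected a fairly short C11-C8 bond, as in other additions of enamines to aldehydes assisted by an acid. It reasoned that charge separation toward the iminium carboxylate should make the transition state relatively late.

Then the barrier. The forecaster reasoned that conjugation of the aryl ring with the carbonyl group should temper the aldehyde as an electrophile. It argued that inductive withdrawal by the ortho pyrrolyl group should partly offset this. The forecaster thought that the cis arrangement of the methyl group and nitrogen should raise the energy of the enamine and might lower the barrier slightly. It judged that the same geometry should also hamper the approach. The forecaster concluded with one figure for the barrier.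

Now I read the drawing for myself. C11-C8 forms. O6-H10 forms. H10-O10 breaks. C5-C8 turns into a single bond. O6-C11 turns into a single bond. N1-C5 turns into a double bond. In the product, N1 carries a positive formal charge and O10 a negative one. That much I can commit to from the drawing.

Now the numbers. The neural network potential OrbMol v2 supplied geometries and energies. Values are gas-phase electronic energy, measured from the two partners' complex.

How high is the step? The calculation returns a barrier of 12.1 kcal/mol. The blind forecast of 12.0 kcal/mol for the barrier lay 0.1 kcal/mol too low. A single arrangement and conformer of the partners was followed, and a lower one may exist.

I note the energy of the whole step too. It comes to a reaction energy of -1.7 kcal/mol, between the path's two minima.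

On to the bonds. Bond orders are of Wiberg's kind, from GFN2-xTB.

I start with the new carbon-carbon bond. The saddle point shows C11-C8 with a bond order of 0.44 at the transition state and C11-C8 at 1.95 Å at the transition state. The guess of 2.05 Å for C11-C8 turned out 0.10 Å too long. The product has C11-C8 at 1.57 Å in the path's last minimum.

What about the bonds around it? The saddle point has C5-C8 with a bond order of 1.33 in the transition state and N1-C5 with a bond order of 1.44. At the same saddle point the carbonyl group of the aldehyde shows O6-C11 with a bond order of 1.39, and the carboxyl group shows O10-C3 with a bond order of 1.27.

Last, the proton. The acid has H10-O10 at 0.98 Å at the path's reactant end. The product alcohol has O6-H10 measuring 0.99 Å at the product end. Between these two pictures, the saddle point has H10-O10 with a bond order of 0.62 at the transition state and O6-H10 with a bond order of 0.22. I turn to the distances there. H10-O10 at the saddle point, 1.06 Å, is shorter than O6-H10, 1.41 Å. The blind forecast of 1.25 Å for H10-O10 at the saddle point lay 0.19 Å too long. The potential approximates ωB97M-V in def2-TZVPD. A shift fitted to DFT on similar steps lowered the energy of the saddle point by three tenths of a kcal/mol. The electronic energies hold no zero-point energy, and a hydrogen moves in this step.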